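Which bonds change, and between which named atoms, in this step? The step as drawn is `COC(=O)CC[CH:4]=[O+:1][BH3-:6]>>COC(=O)CC[CH2:4][O:1][BH2:6]`, with boron on the oxygen O1 and an ester-bearing chain on the carbon C4. The step drawn here, read from left to right, is a hydride shift from boron to carbon in the Lewis adduct of a borane and a carbonyl compound. In the reactant C4 carries one hydrogen and a double bond to O1, and two methylene groups link it to the methyl ester group. O1 holds a formal positive charge. B6 holds a formal negative charge and carries three hydrogens, H6 among them. H6 passes from B6 to C4: the B6-H6 bond breaks and the H6-C4 bond forms. C4-O1 drops to a single bond. The product has two hydrogens on C4, two on B6, and O1 linking C4 to B6, with no formal charge on any atom. One level serves throughout, B3LYP-D3(BJ)/def2-SVP, and the energies are electronic; no structure was relaxed in a solvent model: each such model acts on the gas-phase geometries as they are; as its zero a barrier has the reactant at its lowest located minimum. From the gas phase to a conductor-like polarizable continuum model of toluene this step's barrier goes from 18.4 kcal/mol to 18.7 kcal/mol: a change of +0.3 kcal/mol. Looking at all 257 counted steps of this class, the median shift of the barrier is +1.5 kcal/mol; eight of ten lie between +1.1 kcal/mol and +1.9 kcal/mol; this step is one of the counted; it lies below that span. Should a further step of the class come up, the estimate of the barrier in the conductor-like model of toluene is the value in the gas phase plus 1.5 kcal/mol; the margin that goes with the estimate is 0.4 kcal/mol, the span's greatest distance from the median; no error of a continuum model is in that margin, only the spread of the shift. On the present step 18.4 kcal/mol plus 1.5 kcal/mol comes out at 19.9 kcal/mol; the calculation in the conductor-like model of toluene gives 18.7 kcal/mol, a distance of 1.2 kcal/mol, outside the margin; had nothing been added, only 0.3 kcal/mol would lie between the two: this step is served better without the rule.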